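Bonds to sort out in `[BH3-:7][NH3+:9].[CH2:1]=[O:3]>>[BH2:7][NH2:9].[CH3:1][OH:3]`: H9-O3 and H7-C1 have to be made, H9-N9 and B7-H7 have to be broken. The step drawn here, read from left to right, is a transfer of two hydrogens from an amine borane to a carbonyl group.

The amine borane is `[BH3-:7][NH3+:9]`. B7 and N9 are joined by a single bond, and each of the two atoms has four neighbours: B7 carries N9 and three hydrogens, H7 among them, and N9 carries B7 and three hydrogens, H9 among them. As drawn, B7 has a formal negative charge and N9 a formal positive charge, and the molecule as a whole is neutral. The carbonyl partner is formaldehyde, `[CH2:1]=[O:3]`. C1 is doubly bonded to O3 and carries two hydrogens; O3 has C1 as its one neighbour, and neither atom has a formal charge. Hydrogen is the only substituent on B7, N9 and C1.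

Both hydrogens come from one bonded pair of atoms, B7 and N9, and both go to another bonded pair, C1 and O3. H7 starts on boron and ends on carbon; H9 starts on nitrogen and ends on oxygen. C1-O3 drops to a single bond. B7-N9 is drawn as a single bond on both sides of the arrow.

One product is methanol, `[CH3:1][OH:3]`, whose new bonds are H7-C1 and H9-O3: C1 now bears three hydrogens, and O3 bears the former H9. The other is `[BH2:7][NH2:9]`, where B7 and N9 each bear two hydrogens and no formal charge.

Both barriers are electronic energies in the gas phase, counted from the complex of the two partners, on geometries from B3LYP-D3(BJ)/def2-SVP. Counted from the separated molecules this step's barrier at B3LYP/def2-SVP is negative, -0.8 kcal/mol: the two first bind to a complex 9.6 kcal/mol below them, and the saddle point still lies below where they started; so the barriers here count from that complex. Keep basis-set superposition in mind: with a double-zeta basis, partners that sit close use each other's basis functions, so the complex and the saddle point both come out a few kcal/mol too low relative to the separated molecules. This step's barrier is 8.8 kcal/mol at B3LYP/def2-SVP and 7.8 kcal/mol at B3LYP-D3(BJ)/def2-SVP: it moves by -1.0 kcal/mol. Over 155 steps of the class, computed alike, that change has a median of -1.3 kcal/mol; its middle eight tenths run from -2.3 kcal/mol to -0.7 kcal/mol: this step lies inside that span. What to allow for on a next step of this class computed alike: 1.0 kcal/mol around the barrier at B3LYP/def2-SVP with the class's median added, as in eight of ten or more of these steps. For this step too the sum came within the allowance: 7.5 kcal/mol, 0.3 kcal/mol from its barrier at B3LYP-D3(BJ)/def2-SVP; with nothing added the two barriers lie 1.0 kcal/mol apart; this step is itself among the 155 steps counted.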